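The bonds to be made and broken are read from the reaction as drawn, `C=[CH:9][CH:7]=O.C/[CH:5]=[CH:3]\N>>C=[CH:9][CH:3](N)[CH:5](C)[CH:7]=O`: C3-C9 and C5-C7 form, and C7-C9 breaks. A class means here the same pattern of bonds that form, break or change their order, between the same elements; its members are steps of two public data sets, computed anew. One reactant, `C=[CH:9][CH:7]=O`, is propenal, a chain of three carbons. Its C9 carries one hydrogen and a double bond to a terminal methylene carbon, its C7 carries one hydrogen and a double bond to oxygen, and the single bond C7-C9 joins the two. The other reactant, `C/[CH:5]=[CH:3]\N`, is an enamine with a chain of three carbons and an amino group on one end of its double bond. C3 carries that amino group and one hydrogen, C5 carries a methyl group and one hydrogen, and the amino and methyl groups are drawn cis across C3-C5. All four reacting atoms are carbon, two from each molecule, and each of them bears one hydrogen and stands in a double bond as drawn. The vinyl group, C9 with its methylene end, parts from C7 and joins C3, while the formyl group, C7 with its oxygen, joins C5. C3-C5 drops to a single bond. As drawn, the methylene double bond and the carbon-oxygen double bond stay in place, and no hydrogen is transferred. The drawings state connectivity and give no timing of these changes. At the saddle point, C3, C5, C7 and C9 form a ring of four atoms. The product, `C=[CH:9][CH:3](N)[CH:5](C)[CH:7]=O`, is an open chain in which C3 bears the amino group, a hydrogen and the vinyl group, C5 bears the methyl group, a hydrogen and the formyl group, and the two are joined by a single bond. Barriers from the separated molecules, in electronic energy, in the gas phase, on geometries optimised at B3LYP-D3(BJ)/def2-SVP. At B3LYP/def2-SVP this step's barrier is 54.1 kcal/mol, at B3LYP-D3(BJ)/def2-SVP 47.4 kcal/mol: a move by -6.7 kcal/mol. The 189 steps of its class computed alike show -7.1 kcal/mol in the median for that change, eight of ten between -8.6 kcal/mol and -5.6 kcal/mol: this step lies inside that span. A next step of this class computed alike: its barrier at B3LYP/def2-SVP plus the class's median, give or take 1.5 kcal/mol, is what to expect at B3LYP-D3(BJ)/def2-SVP: it held in eight of ten or more of these steps. For this step too the sum came within the allowance: 47.0 kcal/mol, 0.4 kcal/mol from its barrier at B3LYP-D3(BJ)/def2-SVP; taken as it is, the barrier at B3LYP/def2-SVP misses that at B3LYP-D3(BJ)/def2-SVP by 6.7 kcal/mol; this step is one of the 189 steps counted.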